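The reaction as drawn is `CC[C:8]#[N+:7][CH2-:6].CCC[C:2]#[N:1]>>CCC[C:2]1=[N:1][CH2:6][N:7]=[C:8]1CC`, and its structures place an ethyl group on C8 and a propyl group on C2, each of these two carbons being triple-bonded to a nitrogen. The step drawn here, read from left to right, is a 1,3-dipolar cycloaddition of a nitrile ylide to a cyano group. The ylide `CC[C:8]#[N+:7][CH2-:6]` is a chain of three heavy atoms: C8 carries the ethyl group and a triple bond to N7, N7 carries the formal positive charge, and C6 is a methylene end with the formal negative charge. The partner `CCC[C:2]#[N:1]` has no formal charges; its cyano group is C2 triple-bonded to N1, and N1 is a terminal atom with no further neighbour. Two bonds form: C8-C2 forms between the ethyl-bearing end of the ylide and the cyano carbon, and C6-N1 forms between the methylene end and the cyano nitrogen. The product `CCC[C:2]1=[N:1][CH2:6][N:7]=[C:8]1CC` is neutral and holds a new five-membered ring. In it, C2-N1 is a double bond, C6 is a methylene group between N1 and N7, and C8 bears a double bond to N7 and a single bond to C2. The two barriers are taken from the separated molecules; one level serves throughout, B3LYP-D3(BJ)/def2-SVP, for geometries and harmonic frequencies too; free energies are for ideal gases at 1 atm each, 298.15 K; in this class two molecules meet at the saddle point. From electronic to Gibbs free energy a barrier adds three changes: zero-point energy, thermal enthalpy, and entropy times minus the temperature. This step's barrier is 5.5 kcal/mol in electronic energy and 18.4 kcal/mol in free energy: a correction of +12.9 kcal/mol. By itself the entropy term is +12.2 kcal/mol: two molecules that moved freely are one unit at the saddle point, and that motion is now vibration. Over 34 counted steps of the class: a median correction of +13.3 kcal/mol, +12.7 kcal/mol to +14.2 kcal/mol for four in five; this step's correction lies inside that range. The electronic barrier of a further step, raised by 13.3 kcal/mol, estimates the barrier in free energy; the margin, 0.9 kcal/mol, was enough for at least four in five counted steps. Tried on this step: 5.5 kcal/mol and 13.3 kcal/mol add up to 18.8 kcal/mol; the calculation gives 18.4 kcal/mol: 0.4 kcal/mol off, inside the margin.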